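On the left of `C[S@@:2](=[O:4])[C@:7](C)(CCCC#N)[CH3:3]>>C[S:2][OH:4].C[C:7](CCCC#N)=[CH2:3]`, S2 carries a methyl group and O4, and it is bound to C7. C7 bears a methyl group, the methyl carbon C3 and a chain of three methylene units that ends in the cyano group. H3 sits on C3. On the right stand `CSO` and `C=C(C)CCCC#N`.

What has to change? The C7-S2 and H3-C3 bonds break, the H3-O4 bond forms, S2-O4 drops to a single bond, and C3-C7 rises to a double bond. As drawn, from left to right, this step is a sulfoxide syn elimination.

How hard should this be, judged from the structures alone? The forecaster reasoned that a bond to so substituted a carbon would be weak. Stretching the C7-S2 bond should therefore cost relatively little, which would put the barrier below those of simpler sulfoxides. The transfer of H3 from a methyl carbon should gain no help from conjugation. It would rest on the preorganised ring of reacting atoms. The remote cyano group should act as a spectator.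

And the energy balance? One molecule should split into two. The forecaster reasoned that trading a carbon-sulfur and a carbon-hydrogen bond for an oxygen-hydrogen bond and a carbon-carbon pi bond would be mildly uphill.

How high does the calculation place the saddle point? Unless something else is named, barriers are counted from the reactant at its lowest located minimum and given in electronic energy, in the gas phase, at ωB97M-V/def2-TZVP//B3LYP-D3(BJ)/def2-SVP. On that count the step has a 34.8 kcal/mol barrier at ωB97M-V/def2-TZVP//B3LYP-D3(BJ)/def2-SVP in the gas phase, in electronic energy, above the reactant at its lowest located minimum. The blind forecast of 29.0 kcal/mol for the barrier in electronic energy above the reactant at its lowest located minimum at ωB97M-V/def2-TZVP//B3LYP-D3(BJ)/def2-SVP in the gas phase turned out 5.8 kcal/mol too low.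

Is there another starting point? The minimum at the reactant end of the path is one, and from there the step shows a 34.4 kcal/mol barrier at ωB97M-V/def2-TZVP//B3LYP-D3(BJ)/def2-SVP in the gas phase, in electronic energy, above the minimum at the reactant end of the path.

What do other levels make of the same structures? Keeping the structures of the saddle point and of the minima on both sides as B3LYP-D3(BJ)/def2-SVP gave them, the barrier in electronic energy above the reactant at its lowest located minimum in the gas phase is 23.3 kcal/mol at B3LYP-D3(BJ)/def2-SVP, 25.2 kcal/mol at B3LYP/6-31G(d), 25.7 kcal/mol at PBE0-D3(BJ)/def2-SVP and 34.8 kcal/mol at ωB97M-V/def2-TZVP. Measured against the level of the geometry, two shifts can be stated. Going from B3LYP-D3(BJ)/def2-SVP to B3LYP/6-31G(d)//B3LYP-D3(BJ)/def2-SVP, in electronic energy in the gas phase, raises the barrier, counted from the reactant at its lowest located minimum, by 1.9 kcal/mol. Going from B3LYP-D3(BJ)/def2-SVP to PBE0-D3(BJ)/def2-SVP//B3LYP-D3(BJ)/def2-SVP, in electronic energy in the gas phase, raises the barrier, counted from the reactant at its lowest located minimum, by 2.4 kcal/mol.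

Where does the step lead? The path has an 11.4 kcal/mol reaction energy at ωB97M-V/def2-TZVP//B3LYP-D3(BJ)/def2-SVP in the gas phase, in electronic energy, between the minima at the two ends of the path. It also has a 2.9 kcal/mol reaction energy at B3LYP-D3(BJ)/def2-SVP in the gas phase, in electronic energy, between the minima at the two ends of the path. The step shows a 17.5 kcal/mol reaction energy at ωB97M-V/def2-TZVP//B3LYP-D3(BJ)/def2-SVP in the gas phase, in electronic energy, between the separate, relaxed molecules of the two sides. The blind forecast of 6.0 kcal/mol for the reaction energy in electronic energy between the separate, relaxed molecules of the two sides at ωB97M-V/def2-TZVP//B3LYP-D3(BJ)/def2-SVP in the gas phase turned out 11.5 kcal/mol too low.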